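Here is the fork: both paths start from the same two molecules, the nitrone `COC(=O)C[N+:6](=[CH2:2])[O-:7]` and the alkyne `C[C:1]#[C:5]Br`, and what differs between them is which end of the alkyne meets which end of the nitrone. We start with the nitrone. C2 is the methylene end, double-bonded to N6, and N6 carries the formal positive charge, the side chain with the ester group, and O7, which carries the formal negative charge. Now the alkyne: C5 bears the bromine, C1 bears the methyl group, and a triple bond joins them.

Whichever way the alkyne is drawn, C2 and O7 each take a new bond to one alkyne carbon, so a ring of five atoms closes: O7, N6, C2 and the two former alkyne carbons. On the bromo-bearing carbon at carbon path, C2-C5 forms and O7-C1 forms, which gives `COC(=O)C[N:6]1[CH2:2][C:5](Br)=[C:1](C)[O:7]1`, with the bromine on the ring carbon next to C2 and the methyl group on the ring carbon next to O7. On the bromo-bearing carbon at oxygen path, C2-C1 forms and O7-C5 forms, which gives `COC(=O)C[N:6]1[CH2:2][C:1](C)=[C:5](Br)[O:7]1`, with those two substituents exchanged. In each product C2-N6 drops to a single bond, and C1-C5 is drawn as the double bond of the ring. The ester side chain stays on N6, outside the ring, on both paths.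

That leaves us with three things to ask. How far have the new bonds come at each transition state? How high does each barrier stand? And what separates the two transition states?

We take the bromo-bearing carbon at carbon path to its transition state, where the reacting atoms form a ring of five atoms. To follow the bonds we need a yardstick, and here bond orders are Wiberg bond orders in the IAO basis, at B3LYP-D3(BJ)/def2-SVP. At C2, C2-C5 has covered 31% of the way to its product bond order at the transition state of the bromo-bearing carbon at carbon path. At O7, O7-C1 has covered 23% of the way to its product bond order. On average the two forming bonds stand at 27% of their change in bond order.

Now we redraw the alkyne the other way round and take the bromo-bearing carbon at oxygen path to its transition state, again with a ring of five reacting atoms. At C2, C2-C1 has covered 30% of the way to its product bond order at the transition state of the bromo-bearing carbon at oxygen path. At O7, O7-C5 has covered 26% of the way to its product bond order. On average the two forming bonds stand at 28% of their change in bond order.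

Time for energies. What follows is electronic energy at ωB97M-V/def2-TZVP on geometries from B3LYP-D3(BJ)/def2-SVP in the gas phase wherever nothing else is named, with each barrier counted from the separated molecules. How high are the two saddle points? From the bromo-bearing carbon at oxygen path to the bromo-bearing carbon at carbon path the barrier in electronic energy above the separated molecules at ωB97M-V/def2-TZVP//B3LYP-D3(BJ)/def2-SVP in the gas phase goes down by 2.1 kcal/mol, from 11.6 kcal/mol to 9.5 kcal/mol. At the fork, the bromo-bearing carbon at carbon path is favoured over the bromo-bearing carbon at oxygen path, of the paths computed.

What sets the two transition states apart? We begin with where they stand on the way from the molecules to the rings: the transition state is early in both paths. How much of the bond change has been made at each? The mean share of their change in bond order that the two forming bonds have made at the transition state of the bromo-bearing carbon at oxygen path, 28%, and that at the transition state of the bromo-bearing carbon at carbon path, 27%, are about the same. And how evenly do the two new bonds move on each path? The synchronicity at the transition state of the bromo-bearing carbon at oxygen path, 0.93, is larger than that at the transition state of the bromo-bearing carbon at carbon path, 0.86. Does either new bond stand ahead on the bromo-bearing carbon at oxygen path? At the transition state of the bromo-bearing carbon at oxygen path, C2-C1 and O7-C5 are about equally far along.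

Then we turn from the saddle points to the two rings themselves: the reaction energy in electronic energy between the separate, relaxed molecules of the two sides at ωB97M-V/def2-TZVP//B3LYP-D3(BJ)/def2-SVP in the gas phase on the bromo-bearing carbon at carbon path, -60.1 kcal/mol, is lower than that on the bromo-bearing carbon at oxygen path, -57.2 kcal/mol. Before we put the pens down, we write up a second pair of barriers: the barrier in electronic energy above the separated molecules at B3LYP-D3(BJ)/def2-SVP in the gas phase on the bromo-bearing carbon at carbon path, 3.8 kcal/mol, is lower than that on the bromo-bearing carbon at oxygen path, 6.3 kcal/mol.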